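Note to self, one step to keep: `COc1ccc([C:5]2=[CH:6][CH2:2][C:3](=[O:7])[C@@H:9]2C)cc1>>COc1ccc(/[C:5]([CH:6]=[CH2:2])=[CH:9]/C)cc1.[C-:3]#[O+:7]`.

The forecaster pictured the ring handing over C3 and O7 as carbon monoxide, with both bonds to C3 stretching in one motion.

The step drawn here, read from left to right, is a cheletropic loss of carbon monoxide from a cyclic ketone to a diene.

Reading the drawing slowly helps. The five-membered ring runs C5, C6, C2, C3, C9 and back to C5. C3 is the ketone carbon and carries O7. C2 is a methylene group, C6 carries one hydrogen, C9 carries a hydrogen and a methyl group, and C5 carries the para-methoxyphenyl group. C6-C5 is the double bond of the ring.

Two bonds break, C2-C3 and C9-C3, and both of them end at C3. Four carbons stay behind as a chain, C2, C6, C5 and C9, and the ring is gone. C2-C6 rises to a double bond, C5-C9 rises to a double bond, and C6-C5 drops to a single bond. That chain is the diene `[CH2:2]=[CH:6]/[C:5](=[CH:9]\C)c1ccc(OC)cc1`, with the aryl group on C5, the methyl group on C9 and C2 as a methylene end. The other fragment is `[C-]#[O+]`.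

Back to the reasoning from the structures alone. The forecaster reasoned that two strong carbon-carbon single bonds had to stretch a long way before the new pi system and the triple bond of carbon monoxide were formed. It reasoned that the energy of those new bonds would come back only late on the path. The forecaster concluded that this stretching would set the barrier. It expected the methyl group on C9 and the aryl group on C5 to help by stabilizing the developing diene.

The same substituents fed its guess on the geometry. The forecaster mistakenly argued that the para-methoxyphenyl group would delocalize partial radical or cationic character building at the C5-C9 end; in fact, breaking C9-C3 would put that character on C9 and C6, the ends of an allyl unit, and not on the middle carbon, C5, which carries the group. It expected C9-C3 to be the longer of the two bonds to C3 at the transition state. The forecaster expected both bonds to be stretched beyond a single bond, with carbon monoxide still attached. It judged that the transition state would be central, with the breaking bonds and the new pi bonds all partway through their change.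

Now the calculation, one item at a time, beginning with the height of the climb. Unless something else is named, an energy here is a free energy (harmonic, 1 M) at ωB97M-V/def2-TZVP on geometries from B3LYP-D3(BJ)/def2-SVP in the gas phase, and a barrier is counted from the minimum at the reactant end of the path. Keeping the structures of the saddle point and of the minima on both sides as B3LYP-D3(BJ)/def2-SVP gave them, the barrier in free energy (harmonic, 1 M) above the minimum at the reactant end of the path in the gas phase is 54.4 kcal/mol at B3LYP-D3(BJ)/def2-SVP, 52.7 kcal/mol at B3LYP-D3(BJ)/6-31G(d), 54.5 kcal/mol at M06-2X/6-311+G(d,p), 57.5 kcal/mol at PBE0-D3(BJ)/def2-TZVP and 56.8 kcal/mol at ωB97M-V/def2-TZVP. The blind forecast of 42.0 kcal/mol for the barrier in free energy (harmonic, 1 M) above the minimum at the reactant end of the path at ωB97M-V/def2-TZVP//B3LYP-D3(BJ)/def2-SVP in the gas phase lies 14.8 kcal/mol under the calculated value. Next comes a 20.4 kcal/mol reaction energy in free energy (harmonic, 1 M) between the minima at the two ends of the path at ωB97M-V/def2-TZVP//B3LYP-D3(BJ)/def2-SVP in the gas phase.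

On to the geometry of the two bonds to the carbonyl carbon. Start with the methylene side, where the calculation has C2-C3 measuring 1.53 Å at the reactant end of the path and then C2-C3 measuring 2.29 Å at the transition state. The forecast of 2.05 Å for C2-C3 is 0.24 Å shorter than the calculated value. The methyl-bearing side comes next, and the optimised structures have C9-C3 measuring 1.54 Å at the reactant end of the path and then C9-C3 measuring 2.00 Å at the transition state. The forecast of 2.25 Å for C9-C3 is 0.25 Å longer than the calculated value.

Lengths are one view of the saddle point, and bond orders are the other. By bond order is meant the Wiberg bond order in the IAO basis, by charge the IAO charge, at B3LYP-D3(BJ)/def2-SVP. For the two bonds to the carbonyl carbon, the calculation has C2-C3 with a bond order of 0.32 at the transition state and C9-C3 with a bond order of 0.46. Around the rest of the ring, the transition state has C2-C6 with a bond order of 1.50, C5-C9 with a bond order of 1.31 and C6-C5 with a bond order of 1.36. The carbonyl group itself comes in with C3-O7 with a bond order of 2.24.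

How far along is each breaking bond? C2-C3 has made 67% of its change in bond order, and C9-C3 has made 52% of its change in bond order. On average the two breaking bonds stand at 59% of their change in bond order. C2-C3 is further along than C9-C3 at the transition state, with a synchronicity of 0.87 at the transition state. The blind forecast that the transition state would be central holds: the saddle point is central.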